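Exam question: trace this step along its path, from the reactant end to the product end, and state where its transition state lies and how high it stands: `COC[C:4]#[N+:9][CH2-:5].CCN(C)[C:6]#[N:1]>>CCN(C)[C:6]1=[N:1][CH2:5][N:9]=[C:4]1COC`.

At the reactant end stand two molecules. In `COC[C:4]#[N+:9][CH2-:5]`, C4 carries a methoxymethyl group and is triply bonded to N9. N9 bears the positive charge and is joined to C5, a methylene end that bears the negative charge. In `CCN(C)[C:6]#[N:1]`, C6 is triply bonded to N1, and C6 also carries an amino nitrogen with one ethyl and one methyl group.

As drawn, from left to right, this step is a 1,3-dipolar cycloaddition of a nitrile ylide to a cyano group.

Two bonds form. C4-C6 links the carbon bearing the methoxymethyl group to the carbon of the cyano group, and C5-N1 links the methylene end to the cyano nitrogen. The product is `CCN(C)[C:6]1=[N:1][CH2:5][N:9]=[C:4]1COC`. It holds a five-membered ring. Going round that ring, the atoms are C6, N1, C5, N9 and C4. C6-N1, a triple bond in `CCN(C)[C:6]#[N:1]`, is a double bond in the ring, and C4-N9 likewise drops from a triple to a double bond. The methoxymethyl group stays on C4, and the amino nitrogen stays on C6.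

Two conventions come before the path itself. The charges are IAO charges and the bond orders are of Wiberg's kind, in the IAO basis. Unless something else is named, barriers are counted from the complex of the two partners and given in electronic energy, in the gas phase, at B3LYP-D3(BJ)/def2-SVP.

The atoms to watch are C4, C6, C5 and N1, the ends of the two new bonds. The point at 1% of the stretch of the path in which the bonds change has an electronic energy at B3LYP-D3(BJ)/def2-SVP in the gas phase of 8.7 kcal/mol above the complex of the two partners, with 2.71 Å for C4-C6 (bond order 0.07), 2.69 Å for C5-N1 (0.05).

Where does the transition state lie? The transition state lies at 33% of the stretch of the path in which the bonds change. How high does the path stand at that point? The climb comes out as a barrier of 13.2 kcal/mol at B3LYP-D3(BJ)/def2-SVP in the gas phase, in electronic energy, above the complex of the two partners. Beside it stands a barrier of 13.6 kcal/mol at ωB97M-V/def2-TZVP//B3LYP-D3(BJ)/def2-SVP in the gas phase, in electronic energy, above the complex of the two partners.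

How far have the two forming bonds come at the transition state? At the transition state the two forming bonds stand, on average, at 22% of their change in bond order; under 40% counts as early and over 60% as late, so it is early; the per cent of the stretch measures something else, the place on the way. The path has a single stage.

Then the bonds to read are C4-C6 and C5-N1 again. The point at 97% of the stretch of the path in which the bonds change has an electronic energy at B3LYP-D3(BJ)/def2-SVP in the gas phase of 44.0 kcal/mol below the complex of the two partners, with 1.69 Å for C4-C6 (bond order 0.90), 1.45 Å for C5-N1 (1.02). At 97% of that stretch the path is not yet at its end: the energy there lies 15.0 kcal/mol above the minimum at the product end of the path. For the whole step the calculation gives a reaction energy of -59.0 kcal/mol at B3LYP-D3(BJ)/def2-SVP in the gas phase, in electronic energy, between the minima at the two ends of the path.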